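The reaction as drawn is `[H]/N=[CH:5]\[NH:8][C:2](C)(OC)[CH2:3]C>>[H]/[N:8]=[C:2](/C)OC.[H]/N=[CH:5]/[CH2:3]C`. The bonds that change in this step: a carbon-carbon bond forms, a carbon-carbon bond breaks, a carbon-nitrogen bond breaks and a carbon-nitrogen single bond becomes a double bond; the members of its class, steps that start from one molecule, drawn from two public data sets and recomputed here, share this pattern. For the class it counts which bonds change and which of them share an atom, nothing else in the molecule; no member has more than 10 non-hydrogen atoms.

The reacting atoms of the open-chain reactant, `[H]/N=[CH:5]\[NH:8][C:2](C)([CH2:3]C)OC`, lie along one chain: C3, C2, N8 and C5. C2 is a carbon that carries no hydrogen: besides N8 and C3 it bears a methyl group and a methoxy group. C3 is a methylene carbon with a methyl group on it, and with C3 this makes an ethyl group on C2. N8 bears one hydrogen and links C2 to C5, each by a single bond. C5 bears one hydrogen and is double-bonded to a second nitrogen, which has a hydrogen of its own; N8, C5 and this nitrogen make up an amidine unit. In the reactant, C3 and C5 are joined only through C2 and N8. In this step the bond C3-C5 forms, C3-C2 breaks, and C5-N8 breaks, while C2-N8 rises to a double bond. At the saddle point the reacting atoms C2, C3, C5 and N8 form a ring of four atoms. One molecule gives two. In `[H]/[N:8]=[C:2](/C)OC`, the new double bond joins C2 to N8, which now bears one hydrogen and no other carbon. In `[H]/N=[CH:5]/[CH2:3]C`, the new bond joins C5 to C3, and C5 now bears the ethyl chain, its hydrogen and the second nitrogen.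

In this class one molecule passes through the saddle point; level, geometries and harmonic frequencies: B3LYP-D3(BJ)/def2-SVP; an ideal gas, 298.15 K, 1 atm; barriers count from the minimum at the reactant end of the path. To the electronic barrier are added the changes in zero-point energy and thermal enthalpy and the entropy term, which is minus the temperature times the change in entropy. This step's barrier goes from 87.5 kcal/mol in electronic energy to 84.3 kcal/mol in free energy: by -3.2 kcal/mol. Among 151 steps of this class the correction runs from -4.1 kcal/mol to -1.5 kcal/mol in four cases of five, with -3.0 kcal/mol as its median; the step told here lies inside that range. To estimate a further step of this class, take 3.0 kcal/mol off its electronic barrier and expect to be within 1.5 kcal/mol, as for at least four in five counted steps. Checked on this step itself: 84.5 kcal/mol from the rule, 84.3 kcal/mol from the calculation, a distance of 0.2 kcal/mol, inside the margin.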